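In `c1ccc([C:4]#[N+:1][S-:5])cc1.C1COC(C[C:8]#[CH:6])O1>>c1ccc(-[c:4]2[n:1][s:5][cH:6][c:8]2CC2OCCO2)cc1`, a phenyl ring sits on C4, and C4 is bound to N1, which carries the formal positive charge. S5, the neighbour of N1, carries the formal negative charge. In the second molecule, C6 bears a hydrogen and nothing else, while C8 bears a methylene group that leads on to a five-membered ring with two oxygen atoms.

Which atoms have to meet? Two bonds form, C4-C8 and S5-C6. A five-membered ring of C4, N1, S5, C6 and C8 closes in the product, and the phenyl ring and the methylene group end up on neighbouring ring atoms. C4-N1 and C8-C6 are drawn as triple bonds on the left and as ring bonds on the right.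

The step drawn here, read from left to right, is a 1,3-dipolar cycloaddition of a nitrile sulfide to an alkyne.

How high is the saddle point on the way to that ring, and how far does the number differ from level to level? The saddle point and the minima on both sides were optimised at B3LYP-D3(BJ)/def2-SVP, and every other level here is a single point on those structures. The setting, unless another is named: electronic energy, B3LYP-D3(BJ)/def2-SVP, the gas phase, with a barrier measured from the separated molecules. The optimised structures give a 6.0 kcal/mol barrier at B3LYP-D3(BJ)/def2-SVP in the gas phase, in electronic energy, above the separated molecules. For the whole step, the calculation arrives at a -81.9 kcal/mol reaction energy at B3LYP-D3(BJ)/def2-SVP in the gas phase, in electronic energy, between the separate, relaxed molecules of the two sides.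

What happens when the basis set alone is changed? One single point yields a 6.2 kcal/mol barrier at B3LYP-D3(BJ)/6-31G(d)//B3LYP-D3(BJ)/def2-SVP in the gas phase, in electronic energy, above the separated molecules. Beside it stands a -82.4 kcal/mol reaction energy at B3LYP-D3(BJ)/6-31G(d)//B3LYP-D3(BJ)/def2-SVP in the gas phase, in electronic energy, between the separate, relaxed molecules of the two sides. From B3LYP-D3(BJ)/def2-SVP to B3LYP-D3(BJ)/6-31G(d)//B3LYP-D3(BJ)/def2-SVP the barrier, counted from the separated molecules, moves by 0.2 kcal/mol: the two values count as about the same; both barriers are in electronic energy in the gas phase.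

A second basis set puts the same question again. Here the barrier comes out as a 9.9 kcal/mol barrier at B3LYP-D3(BJ)/def2-TZVP//B3LYP-D3(BJ)/def2-SVP in the gas phase, in electronic energy, above the separated molecules, and the step as a whole has a -77.5 kcal/mol reaction energy at B3LYP-D3(BJ)/def2-TZVP//B3LYP-D3(BJ)/def2-SVP in the gas phase, in electronic energy, between the separate, relaxed molecules of the two sides. From B3LYP-D3(BJ)/def2-SVP to B3LYP-D3(BJ)/def2-TZVP//B3LYP-D3(BJ)/def2-SVP the barrier, counted from the separated molecules, rises by 3.9 kcal/mol; both barriers are in electronic energy in the gas phase.

And with another functional in place? Two levels remain, each with a functional of its own. The first of them places the saddle point at a 5.7 kcal/mol barrier at PBE0-D3(BJ)/def2-SVP//B3LYP-D3(BJ)/def2-SVP in the gas phase, in electronic energy, above the separated molecules. For the two sides of the step, it has a -92.2 kcal/mol reaction energy at PBE0-D3(BJ)/def2-SVP//B3LYP-D3(BJ)/def2-SVP in the gas phase, in electronic energy, between the separate, relaxed molecules of the two sides. From B3LYP-D3(BJ)/def2-SVP to PBE0-D3(BJ)/def2-SVP//B3LYP-D3(BJ)/def2-SVP the barrier, counted from the separated molecules, moves by 0.3 kcal/mol: the two values count as about the same; both barriers are in electronic energy in the gas phase.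

The last level gives a 10.9 kcal/mol barrier at M06-2X/6-31G(d)//B3LYP-D3(BJ)/def2-SVP in the gas phase, in electronic energy, above the separated molecules. Its figure for the whole step is a -83.9 kcal/mol reaction energy at M06-2X/6-31G(d)//B3LYP-D3(BJ)/def2-SVP in the gas phase, in electronic energy, between the separate, relaxed molecules of the two sides. From B3LYP-D3(BJ)/def2-SVP to M06-2X/6-31G(d)//B3LYP-D3(BJ)/def2-SVP the barrier, counted from the separated molecules, rises by 4.9 kcal/mol; both barriers are in electronic energy in the gas phase.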